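Question: for the fragmentation `C[C:2]1([CH:5]=[O:8])C[CH2:3]1>>[O+:8]#[C-:5].C[C:2]1=[CH:3]C1.[H][H]`, state which bonds change and how high the barrier stands at each of the levels applied to it.

Answer. Three bonds break: C5-H5, C3-H3 and C2-C5. One bond forms: H3-H5. The reactant `C[C:2]1([CH:5]=[O:8])C[CH2:3]1` carries a methyl group and a formyl group on the ring carbon C2, and C3 is a neighbouring carbon of the three-membered ring. The formyl carbon C5 gives up its hydrogen H5 and its link to C2, and it leaves with O8 as `[C-:5]#[O+:8]`, in which C5-O8 rises to a triple bond. H5 joins H3, which comes from C3, and the two depart as `[H][H]`. What remains of the ring is `C[C:2]1=[CH:3]C1`, in which C2-C3 rises to a double bond. At the saddle point, five of the six named atoms form a ring, namely H3, C3, C2, C5 and H5. O8 stands outside that ring, attached to C5.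

The saddle point and the minima on both sides of it were optimised at B3LYP-D3(BJ)/def2-SVP in the gas phase. Every other level enters as a single point on those geometries. Two things are open. How high is the climb to a saddle point at which three bonds break? By how much does the number differ from one level to the next?

A convention comes before any energy: barriers are counted from the minimum at the reactant end of the path; unless something else is named they are given in electronic energy, in the gas phase, at B3LYP-D3(BJ)/def2-SVP.

For the barriers, on the geometries optimised at B3LYP-D3(BJ)/def2-SVP, the saddle point's and those of the minima on both sides, the barrier in electronic energy above the minimum at the reactant end of the path in the gas phase comes to 92.5 kcal/mol at B3LYP-D3(BJ)/def2-SVP, 93.7 kcal/mol at B3LYP/def2-SVP and 94.3 kcal/mol at M06-2X/def2-TZVP.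

Now the reaction energies, in the same order of levels. At the geometry's own level the fragmentation has a 68.9 kcal/mol reaction energy in electronic energy between the minima at the two ends of the path at B3LYP-D3(BJ)/def2-SVP in the gas phase. The next level yields a 67.2 kcal/mol reaction energy in electronic energy between the minima at the two ends of the path at B3LYP/def2-SVP//B3LYP-D3(BJ)/def2-SVP in the gas phase. The third level yields a 62.8 kcal/mol reaction energy in electronic energy between the minima at the two ends of the path at M06-2X/def2-TZVP//B3LYP-D3(BJ)/def2-SVP in the gas phase.

What remains are the shifts of the barrier against the geometry's own level. For this saddle point, going from B3LYP-D3(BJ)/def2-SVP to B3LYP/def2-SVP//B3LYP-D3(BJ)/def2-SVP, in electronic energy in the gas phase, raises the barrier, counted from the minimum at the reactant end of the path, by 1.2 kcal/mol. Likewise, going from B3LYP-D3(BJ)/def2-SVP to M06-2X/def2-TZVP//B3LYP-D3(BJ)/def2-SVP, in electronic energy in the gas phase, raises the barrier, counted from the minimum at the reactant end of the path, by 1.8 kcal/mol.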